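The forecaster saw the drawn structures, the level, the medium and the list of bonds that change. It saw no number of the calculation. I start from the same drawing, and the reaction is `C[C:7](=O)[CH2:8][C@@H:9](N)[CH:5]=O>>C[C:7](=O)[C@@H:9](N)[CH2:8][CH:5]=O`.

I read the left side. C7 is the acetyl carbon and it sits on C8. C5 is the aldehyde carbon and it sits on C9. C9 also carries the amino group. Now the right side. C7 sits on C9 and C5 sits on C8. So the two carbonyl carbons have traded places across the same two-carbon backbone. Two bonds form, C9-C7 and C8-C5. Two bonds break, C9-C5 and C8-C7. The reacting atoms form a ring of four atoms at the transition state. I commit to that reading and move on.

The forecaster reasoned that this was a double migration of carbon groups across a saturated bond. It judged such an exchange to be among the most demanding steps a closed-shell molecule could take. It reasoned that two strong carbon-carbon sigma bonds would have to stretch at once with poor overlap in the four-center arrangement. It expected the carbonyl carbons to help a little by bridging the backbone. The amino group might push some density into the forming bonds. Neither effect should make the step easy. It concluded that the barrier should exceed those of ordinary polar or pericyclic steps. It expected a small driving force from a simple trade of two carbonyl groups. The forecaster concluded that the transition state should be central. It pictured both forming bonds comparably stretched. It thought the bond to the acetyl carbon should be slightly longer than the bond to the formyl carbon.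

Now the calculation. The level is M06-2X/def2-TZVP//B3LYP-D3(BJ)/def2-SVP in the gas phase and the energies are given in electronic energy, unless something else is named; a barrier is counted from the minimum at the reactant end of the path. I take the energy of the whole step to begin with. The calculation gives a 1.7 kcal/mol reaction energy in electronic energy between the minima at the two ends of the path at M06-2X/def2-TZVP//B3LYP-D3(BJ)/def2-SVP in the gas phase.

How high is the climb? It comes out as a 90.4 kcal/mol barrier in electronic energy above the minimum at the reactant end of the path at M06-2X/def2-TZVP//B3LYP-D3(BJ)/def2-SVP in the gas phase. The blind forecast of 64.0 kcal/mol for the barrier in electronic energy above the minimum at the reactant end of the path at M06-2X/def2-TZVP//B3LYP-D3(BJ)/def2-SVP in the gas phase was 26.4 kcal/mol too low.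

Next I go to the geometry, and to the forming bonds. The optimised saddle point has C9-C7 measuring 1.73 Å at the transition state. The forecast of 2.22 Å for C9-C7 was 0.49 Å too long. Its partner on the other side of the ring has C8-C5 measuring 1.68 Å. The forecast of 2.15 Å for C8-C5 was 0.47 Å too long. The same two bonds end at C9-C7 measuring 1.53 Å at the product end of the path and C8-C5 measuring 1.51 Å.

Where do the breaking bonds stand? They set out from C9-C5 measuring 1.52 Å at the reactant end of the path and C8-C7 measuring 1.52 Å. At the saddle point, C9-C5 at the transition state, 1.76 Å, is longer than C8-C7, 1.65 Å.

I look at the motion across the top next. The saddle point has a single imaginary frequency of 937i cm-1. C9-C7 makes up 31% of the stretching of the four forming and breaking bonds in the imaginary mode, and C9-C5 makes up 31% of the stretching of the four forming and breaking bonds in the imaginary mode. C8-C5 makes up 20% of the stretching of the four forming and breaking bonds in the imaginary mode, and C8-C7 makes up 19% of the stretching of the four forming and breaking bonds in the imaginary mode.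

Lengths alone leave one question open. How far has each bond come? I need a measure for that. The charges are IAO charges and the bond orders are of Wiberg's kind, in the IAO basis, at B3LYP-D3(BJ)/def2-SVP. On the forming side, the bond order of C8-C5 at the transition state, 0.65, is larger than that of C9-C7, 0.56. On the breaking side, the bond order of C9-C5 at the transition state, 0.53, is smaller than that of C8-C7, 0.68. C9-C7 stands at 60% of its change in bond order at the transition state, and C8-C5 stands at 64% of its change in bond order. C9-C5 stands at 45% of its change in bond order, and C8-C7 stands at 31% of its change in bond order.

Now I compare C8-C7 with the two forming bonds. At the transition state, C8-C7 is less advanced than C9-C7. At the transition state, C8-C5 is further along than C8-C7.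

One last look at the whole path. The path runs in one stage. On average the four forming and breaking bonds stand at 50% of their change in bond order at the transition state. The blind forecast that the transition state would be central holds: the saddle point is central.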